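`Br[C:7]#[N+:3][O-:2].COC[C:5](C(F)F)=[O:8]>>COC[C@@:5]1(C(F)F)[O:2][N:3]=[C:7](Br)[O:8]1`

`[CH:7]#[N+:3][O-:2].COC[C:5](C(F)F)=[O:8]>>COC[C@@:5]1(C(F)F)[O:2][N:3]=[CH:7][O:8]1`

The two reactions drawn here belong to one class: read from left to right, each is a 1,3-dipolar cycloaddition of a nitrile oxide to a carbonyl group.

One change separates the two structures: in the bromo member C7 of the nitrile oxide carries a bromine atom, and in the hydrogen member it carries a hydrogen atom. Everything else is identical. The nitrile oxide is the chain C7, N3, O2: C7 is triple-bonded to N3, N3 has a formal positive charge, and O2 is single-bonded to N3 with a formal negative charge. Its partner in both members is one ketone: C5 is double-bonded to O8 and bears a difluoromethyl group and a methoxymethyl group. Two bonds form in both members: C7-O8 and O2-C5. As drawn, C7-N3 drops from a triple to a double bond and O8-C5 drops to a single bond; no bond breaks outright. The formal charges on N3 and O2 are gone in the products. The changed group sits directly on a reacting atom: C7 is the carbon that gains the bond to O8, and the bromine or hydrogen stays on it throughout. Each product is a five-membered ring running C5, O2, N3, C7, O8 and back to C5, with a double bond between N3 and C7; C5 keeps its two side groups and is now a ring carbon.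

Electronic energy and the gas phase hold for every barrier here; gaps of 1.0 kcal/mol or less are left uncalled; no structure is optimised anew for either level: the geometries are those of B3LYP-D3(BJ)/def2-SVP; the two barriers have one kind of zero: the separated molecules.

At M06-2X/def2-TZVP one finds a barrier of 12.0 kcal/mol for the bromo member and of 15.3 kcal/mol for the hydrogen member, a gap of 3.3 kcal/mol with the bromo member as the lower.

The bromo member's barrier stands at 8.6 kcal/mol and the hydrogen member's at 12.8 kcal/mol at ωB97M-V/def2-TZVP; the gap is 4.2 kcal/mol, and the lower barrier is the bromo member's.

The bromo member's barrier moves by -3.4 kcal/mol from M06-2X/def2-TZVP to ωB97M-V/def2-TZVP, the hydrogen member's by -2.5 kcal/mol; the gap between the two, counted as the hydrogen member's barrier less the bromo member's, changes from +3.3 kcal/mol to +4.2 kcal/mol, by 0.9 kcal/mol.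

Over 41 counted pairs, made of 41 reactions of this class, by size, the median move is 3.0 kcal/mol for a barrier and 0.7 kcal/mol for a gap, and eight gaps of ten move by 0.8 kcal/mol or less; of the 33 pairs whose gap is called at M06-2X/def2-TZVP, the order is kept at ωB97M-V/def2-TZVP by 33, turned round by none and too close to call for none; this pair is one of those counted.

Should a further pair of this class come up, carry the gap over from M06-2X/def2-TZVP to ωB97M-V/def2-TZVP unchanged and allow 0.8 kcal/mol, which covers eight cases of ten; a single barrier is another matter: its median move, 3.0 kcal/mol, is at least twice the gap's, 0.7 kcal/mol; these numbers are on the change of level alone, not on how true either level is.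

This pair's gap moves by 0.9 kcal/mol, beyond the 0.8 kcal/mol that eight of ten keep; the bromo member has the lower barrier at M06-2X/def2-TZVP and at ωB97M-V/def2-TZVP alike: the order holds.

How often such an estimate holds was counted on some computed cases of the class; for further cases it may hold less often.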